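Look at the structures first, labels and all, before you ask about any energy: `C/[CH:5]=[N+:9](/C)[O-:6].O=C(C(F)(F)F)[C:8]1=[CH:2]CCC1>>C[C@H:5]1[N:9](C)[O:6][C@:8]2(C(=O)C(F)(F)F)CCC[C@H:2]12`. What sits on the reacting atoms? On the left you have a chain of three atoms, C5, N9 and O6. C5 carries a methyl group and one hydrogen. N9 carries a methyl group and the formal positive charge, and O6 carries the formal negative charge. The second molecule has a ring of five carbons. Its double bond is C2-C8. C2 carries one hydrogen. C8 carries a carbonyl group, and the carbon of that group bears a trifluoromethyl group.

Which bonds must change? C5-C2 forms and O6-C8 forms, two new bonds, so a new ring closes. C5-N9 drops to a single bond, and C2-C8 drops to a single bond. The step drawn here, read from left to right, is a 1,3-dipolar cycloaddition of a nitrone to an alkene. The ring that holds the reacting double bond sits under the dipole's middle atom, and the group on that ring's reacting carbon points away from that atom.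

Where does the calculation stand? The saddle point and the minima on both sides were optimised at B3LYP-D3(BJ)/def2-SVP in the gas phase. Every other level you meet here is a single point on those structures. That leaves you with three questions. How high is the barrier at the geometry's own level? How far does the number differ at each other level? And what is the reaction energy at each of them? One convention comes first: unless something else is named, an energy here is an electronic energy at B3LYP-D3(BJ)/def2-SVP in the gas phase and a barrier is counted from the separated molecules.

Take the differences before the barriers, one level at a time. Here is the first single-point level: with B3LYP-D3(BJ)/def2-SVP as the reference, B3LYP/6-31G(d)//B3LYP-D3(BJ)/def2-SVP gives a barrier, counted from the separated molecules, that is 11.4 kcal/mol higher, in electronic energy in the gas phase. Stay with that basis set for the next level: with B3LYP-D3(BJ)/def2-SVP as the reference, B3LYP-D3(BJ)/6-31G(d)//B3LYP-D3(BJ)/def2-SVP moves the barrier, counted from the separated molecules, by no more than 0.8 kcal/mol, in electronic energy in the gas phase: the two values count as about the same. Now you change the basis set: with B3LYP-D3(BJ)/def2-SVP as the reference, B3LYP-D3(BJ)/def2-TZVP//B3LYP-D3(BJ)/def2-SVP gives a barrier, counted from the separated molecules, that is 7.7 kcal/mol higher, in electronic energy in the gas phase. What about the next level? With B3LYP-D3(BJ)/def2-SVP as the reference, M06-2X/6-31G(d)//B3LYP-D3(BJ)/def2-SVP gives a barrier, counted from the separated molecules, that is 4.0 kcal/mol higher, in electronic energy in the gas phase. Last comes the level that keeps the basis set of the reference: with B3LYP-D3(BJ)/def2-SVP as the reference, PBE0-D3(BJ)/def2-SVP//B3LYP-D3(BJ)/def2-SVP gives a barrier, counted from the separated molecules, that is 1.3 kcal/mol lower, in electronic energy in the gas phase.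

Now for the barriers themselves, in the same order, with the reference at the head: the barrier in electronic energy above the separated molecules in the gas phase, always with the saddle point and the minima on both sides as optimised at B3LYP-D3(BJ)/def2-SVP, comes to 6.7 kcal/mol at B3LYP-D3(BJ)/def2-SVP, 18.1 kcal/mol at B3LYP/6-31G(d), 7.5 kcal/mol at B3LYP-D3(BJ)/6-31G(d), 14.4 kcal/mol at B3LYP-D3(BJ)/def2-TZVP, 10.7 kcal/mol at M06-2X/6-31G(d) and 5.4 kcal/mol at PBE0-D3(BJ)/def2-SVP.

What about the two ends of the step? Take the reaction energies in the same order of levels. The reference level has a reaction energy of -28.0 kcal/mol in electronic energy between the separate, relaxed molecules of the two sides at B3LYP-D3(BJ)/def2-SVP in the gas phase. Next stands a reaction energy of -19.1 kcal/mol in electronic energy between the separate, relaxed molecules of the two sides at B3LYP/6-31G(d)//B3LYP-D3(BJ)/def2-SVP in the gas phase. You then meet a reaction energy of -28.2 kcal/mol in electronic energy between the separate, relaxed molecules of the two sides at B3LYP-D3(BJ)/6-31G(d)//B3LYP-D3(BJ)/def2-SVP in the gas phase. Behind that comes a reaction energy of -18.6 kcal/mol in electronic energy between the separate, relaxed molecules of the two sides at B3LYP-D3(BJ)/def2-TZVP//B3LYP-D3(BJ)/def2-SVP in the gas phase. The calculation then has a reaction energy of -37.5 kcal/mol in electronic energy between the separate, relaxed molecules of the two sides at M06-2X/6-31G(d)//B3LYP-D3(BJ)/def2-SVP in the gas phase. The final level gives a reaction energy of -34.7 kcal/mol in electronic energy between the separate, relaxed molecules of the two sides at PBE0-D3(BJ)/def2-SVP//B3LYP-D3(BJ)/def2-SVP in the gas phase. Outside that comparison, ωB97M-V/def2-TZVP, which benchmarks usually find more accurate, gives this step a barrier of 15.3 kcal/mol and a reaction energy of -32.1 kcal/mol on the same geometries.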